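`C1CO[B:7]([O:9][CH:6]=[CH2:5])O1.C[CH:2]=[O:3]`

C5-C2 and B7-O3 form and O9-B7 breaks in `C1CO[B:7]([O:9][CH:6]=[CH2:5])O1.C[CH:2]=[O:3]>>C[C@H:2]([CH2:5][CH:6]=[O:9])[O:3][B:7]1OCCO1`. The step drawn here, read from left to right, is an aldol addition of a boron enolate to an aldehyde over a ring of six in which boron passes from the enolate's oxygen to the aldehyde's. The enolate, `[CH2:5]=[CH:6][O:9][B:7]1OCCO1`, carries B7 in a ring of five atoms, completed by two oxygens and two methylene carbons; O9 is the third oxygen on B7 and stands outside that ring. O9 is attached to C6, which bears one hydrogen and a double bond to C5, and C5 is a methylene end. The aldehyde, `C[CH:2]=[O:3]`, has at C2 a methyl group, one hydrogen and a double bond to O3. The two reactants end as one molecule, `C[C@H:2]([CH2:5][CH:6]=[O:9])[O:3][B:7]1OCCO1`. Its C2 bears the methyl group, the hydrogen, O3 and C5, and it is a stereocentre, drawn with one defined configuration. O3-C2 drops to a single bond. C5-C6 drops to a single bond, and C5 forms the link between C2 and C6. C6-O9 rises to a double bond, which makes C6 the aldehyde carbon at the end of the new chain. O3 joins C2 to B7, and B7 bears three oxygens on the product side as well, with O3 in the place of O9. The two levels differ in how the energy is computed, not in the structures: the geometries are those of B3LYP-D3(BJ)/def2-SVP; reaction energies are differences between the separate, relaxed molecules of the two sides; the comparison is of electronic energies in the gas phase. This step's reaction energy is -25.5 kcal/mol at M06-2X/def2-TZVP and -26.1 kcal/mol at ωB97M-V/def2-TZVP: a shift of -0.6 kcal/mol. Over 54 counted steps of this class, the same change of level shifts the reaction energy by -0.7 kcal/mol in the median, by -1.0 kcal/mol to -0.2 kcal/mol in eight of ten; this step is among those counted and lies inside that span. For a further step of this class, take 0.7 kcal/mol off its reaction energy at M06-2X/def2-TZVP to estimate the one at ωB97M-V/def2-TZVP, with a margin of 0.5 kcal/mol, that span's farthest reach from its median; such a margin covers the move from one level to the other and says nothing of the error left at the second. This step by the rule: -25.5 kcal/mol less 0.7 kcal/mol comes to -26.2 kcal/mol, against -26.1 kcal/mol at ωB97M-V/def2-TZVP, a gap of 0.1 kcal/mol, inside the margin.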